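In `N#C[C:4]1=[CH:6][CH:8]=[CH:7]C1` a cyano group sits on C4, one terminus of a diene that runs through C6 and C8 to C7, and a methylene group ties C4 and C7 into a five-membered ring. The partner `[CH2:2]=[CH2:3]` carries hydrogen alone on C2 and C3. In the product `N#C[C@:4]12C[C@H:7]([CH:8]=[CH:6]1)[CH2:3][CH2:2]2` C4-C2 forms and C7-C3 forms. C6-C8 rises to a double bond, while C4-C6, C8-C7 and C2-C3 each drop to a single bond. The reacting atoms form a ring of six atoms at the transition state.

The forecaster reasoned that a diene locked by its ring should react readily, while it expected an unsubstituted alkene to leave the barrier in the usual range of a neutral cycloaddition. The forecaster thought the cyano group would weaken the orbital match with the alkene, and that making C4 a fully substituted bridgehead should cost something more. The barrier was therefore expected to lie somewhat above that of the parent diene. For the reaction energy the forecaster reasoned that trading two pi bonds for two sigma bonds should release much energy, but that the bridged skeleton and the lost conjugation of the nitrile should take some of it back.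

For the energies that come next, the level is ωB97M-V/def2-TZVP//B3LYP-D3(BJ)/def2-SVP in the gas phase and the energies are given in electronic energy, unless something else is named; a barrier is counted from the separated molecules. The saddle point stands at an 18.1 kcal/mol barrier in electronic energy above the separated molecules at ωB97M-V/def2-TZVP//B3LYP-D3(BJ)/def2-SVP in the gas phase. The blind forecast of 22.0 kcal/mol for the barrier in electronic energy above the separated molecules at ωB97M-V/def2-TZVP//B3LYP-D3(BJ)/def2-SVP in the gas phase was 3.9 kcal/mol too high. Across the whole step the calculation finds a reaction energy in electronic energy between the separate, relaxed molecules of the two sides at ωB97M-V/def2-TZVP//B3LYP-D3(BJ)/def2-SVP in the gas phase that comes to -29.7 kcal/mol. On the energy of the step, the blind forecast of -36.0 kcal/mol for the reaction energy in electronic energy between the separate, relaxed molecules of the two sides at ωB97M-V/def2-TZVP//B3LYP-D3(BJ)/def2-SVP in the gas phase was 6.3 kcal/mol too low.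

The same saddle point can be quoted in other kinds of energy. With the vibrational ground state included it becomes a 20.6 kcal/mol barrier in electronic energy with zero-point energy above the separated molecules at ωB97M-V/def2-TZVP//B3LYP-D3(BJ)/def2-SVP in the gas phase. The enthalpy of activation is the difference in heat content between the transition state and the reactants, thermal terms included. Here it amounts to a 19.3 kcal/mol barrier in enthalpy above the separated molecules at ωB97M-V/def2-TZVP//B3LYP-D3(BJ)/def2-SVP in the gas phase. The harmonic treatment yields a 32.1 kcal/mol barrier in free energy (harmonic, 1 atm) above the separated molecules at ωB97M-V/def2-TZVP//B3LYP-D3(BJ)/def2-SVP in the gas phase. Treating the low modes separately leaves a 32.1 kcal/mol barrier in free energy (low modes after Grimme, 1 atm) above the separated molecules at ωB97M-V/def2-TZVP//B3LYP-D3(BJ)/def2-SVP in the gas phase. Changing the standard state as well leads to a 30.2 kcal/mol barrier in free energy (low modes after Grimme, 1 M) above the separated molecules at ωB97M-V/def2-TZVP//B3LYP-D3(BJ)/def2-SVP in the gas phase.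

Next the level is varied on fixed geometries: with the saddle point and the minima on both sides kept as optimised at B3LYP-D3(BJ)/def2-SVP, the barrier in electronic energy above the separated molecules in the gas phase comes to 13.6 kcal/mol at B3LYP-D3(BJ)/def2-SVP, 10.8 kcal/mol at PBE0-D3(BJ)/def2-SVP, 19.9 kcal/mol at ωB97X-D/def2-TZVP and 18.1 kcal/mol at ωB97M-V/def2-TZVP. Against the geometry's own level, going from B3LYP-D3(BJ)/def2-SVP to PBE0-D3(BJ)/def2-SVP//B3LYP-D3(BJ)/def2-SVP, in electronic energy in the gas phase, lowers the barrier, counted from the separated molecules, by 2.7 kcal/mol. Likewise, going from B3LYP-D3(BJ)/def2-SVP to ωB97X-D/def2-TZVP//B3LYP-D3(BJ)/def2-SVP, in electronic energy in the gas phase, raises the barrier, counted from the separated molecules, by 6.3 kcal/mol. The medium comes at the end: going from the gas phase to the SMD (solvation model based on density) continuum model of toluene at B3LYP-D3(BJ)/def2-SVP, in electronic energy, moves the barrier, counted from the separated molecules, by 0.8 kcal/mol, which counts as about the same. For the other solvent, going from the gas phase to the SMD (solvation model based on density) continuum model of acetonitrile at B3LYP-D3(BJ)/def2-SVP, in electronic energy, moves the barrier, counted from the separated molecules, by 0.8 kcal/mol, which counts as about the same.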